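In `F[C:3](=[CH2:5])[CH:6]=[O:1].CCO[CH:9]=[CH2:7]>>CCO[C@H:9]1[O:1][CH:6]=[C:3](F)[CH2:5][CH2:7]1`, two bonds have to be made, C5-C7 and O1-C9, none has to be broken outright, and four others change their order. The step drawn here, read from left to right, is a hetero-Diels-Alder reaction of a heterodiene with an alkene.

The heterodiene is `[CH2:5]=[C:3](F)[CH:6]=[O:1]`, an unsaturated aldehyde. Its chain of four atoms runs O1, C6, C3, C5: the carbonyl oxygen O1 is double-bonded to C6, C6 is singly bonded to C3, and C3 is double-bonded to the methylene end C5. C6 bears one hydrogen, and C3 bears the fluorine. The alkene is `[CH2:7]=[CH:9]OCC`, ethyl vinyl ether. Its double bond joins the methylene end C7 to C9, and C9 bears one hydrogen and the ethoxy group, attached through that group's oxygen.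

The new bond C5-C7 links the two methylene ends, and the new bond O1-C9 links the carbonyl oxygen to the carbon that bears the ethoxy group. C6-O1 drops to a single bond, C5-C3 drops to a single bond, C7-C9 drops to a single bond, and C3-C6 rises to a double bond. At the saddle point the reacting atoms form a ring of six atoms, and the transition state is endo.

The product `CCO[C@@H:9]1[CH2:7][CH2:5][C:3](F)=[CH:6][O:1]1` holds a new six-membered ring of one oxygen, O1, and five carbons. The ring's double bond joins C3, which keeps the fluorine, to C6, which keeps its hydrogen. C9 now bears two oxygens, the ring oxygen O1 and the ethoxy oxygen, along with one hydrogen, and it is drawn with a defined configuration.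

Electronic energies in the gas phase, barriers from the separated molecules; both levels on geometries from B3LYP-D3(BJ)/def2-SVP. The barrier of this step: 18.7 kcal/mol at M06-2X/def2-TZVP; 19.8 kcal/mol at ωB97M-V/def2-TZVP; the move, +1.1 kcal/mol. Of its class 153 steps are computed alike: for them that move has a median of +0.4 kcal/mol, and eight of ten lie between 0.0 kcal/mol and +0.8 kcal/mol: this step lies over the upper end of that span. Between M06-2X/def2-TZVP and ωB97M-V/def2-TZVP the class's median move is small, +0.4 kcal/mol: on a next step of this class computed alike it is the allowance that counts: 0.4 kcal/mol around the barrier at M06-2X/def2-TZVP with the median added, as in eight of ten or more of these steps. Tried on this step: 19.1 kcal/mol expected, 19.8 kcal/mol found at ωB97M-V/def2-TZVP: off by 0.7 kcal/mol, outside the allowance.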